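`CCC(=O)[C:9]1=[CH:4][C@@H:6]2CC[C@H:7]1[C:5]2=[O:3]`

The carbonyl carbon C5 carries the oxygen O3 and is bonded to the two bridgehead carbons C6 and C7, each of which bears one hydrogen, and C9, the ring neighbour of C7, bears a propanoyl group: `CCC(=O)[C:9]1=[CH:4][C@@H:6]2CC[C@H:7]1[C:5]2=[O:3]>>CCC(=O)[C:9]1=[CH:7]CC[CH:6]=[CH:4]1.[C-:5]#[O+:3]`. The step drawn here, read from left to right, is a cheletropic loss of carbon monoxide from a cyclic ketone to a diene. The reactant is a bicyclic ketone in which three bridges link C6 and C7: the single carbon C5, a chain of two methylene groups, and the alkene pair C4 and C9. C4 bears one hydrogen, and the side-chain carbonyl group stands directly on the C4-C9 double bond. The bonds C6-C5 and C7-C5 break, and C5 departs with O3 as carbon monoxide, the second product. C5-O3 is drawn as a double bond in the ketone and as a triple bond in carbon monoxide. C4-C9 drops to a single bond. C6-C4 and C9-C7 each rise to a double bond. The six-membered ring that remains is the cyclohexadiene product, and the propanoyl group stands on its inner diene carbon C9. As its zero a barrier has the reactant at its lowest located minimum; all barriers rest on electronic energies from B3LYP-D3(BJ)/def2-SVP; a solvent model enters by single points alone, on the geometries optimised in the gas phase. The barrier of this step is 32.8 kcal/mol in the gas phase, 33.8 kcal/mol in a conductor-like polarizable continuum model of toluene; the shift with the change of medium is +1.0 kcal/mol. Taking the 453 counted steps of the class together, the same change of medium shifts the barrier by +1.1 kcal/mol in the median, and by +0.6 kcal/mol to +1.4 kcal/mol in eight of ten; this step is one of the counted; it lies within that span. Where a further step of this class comes in, add 1.1 kcal/mol to the value in the gas phase, and the result estimates that step's barrier in the conductor-like model of toluene, the margin being 0.5 kcal/mol, the span's greatest distance from the median; such a margin leaves the continuum model's own error aside. With this step's own numbers the rule reads 32.8 kcal/mol plus 1.1 kcal/mol, or 33.9 kcal/mol, and the calculation in the conductor-like model of toluene has 33.8 kcal/mol, so that 0.1 kcal/mol lies between the two, inside the margin; without the 1.1 kcal/mol of the rule the gap is 1.0 kcal/mol.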